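`CC[C@:8]1(C(F)(F)F)[CH2:6][C:9](=O)[O:5]1`

Two bonds have to break, C6-C9 and C8-O5, in the reaction as drawn: `CC[C@:8]1(C(F)(F)F)[CH2:6][C:9](=O)[O:5]1>>CC[C:8](C(F)(F)F)=[CH2:6].O=[C:9]=[O:5]`. C6-C8 and O5-C9 each rise to a double bond. The step drawn here, read from left to right, is a loss of carbon dioxide from a beta-lactone ([2+2] cycloreversion to an alkene). The reactant holds a four-membered ring of C8, C6, C9 and O5. C8 is a quaternary ring carbon: it bears an ethyl group and a trifluoromethyl group, is bonded to O5 and to C6, and is the one stereocentre of the molecule as drawn. C6 is a methylene group with two hydrogens, placed between C8 and C9. C9 is the carbonyl carbon, holding its exocyclic oxygen by a double bond and bonded by single bonds to O5 and to C6. O5 is the ring oxygen, bridging C9 and C8. C6-C9 lies between the methylene carbon and the carbonyl carbon, and C8-O5 lies between the quaternary carbon and the ring oxygen. These two bonds share no atom, so the ring splits into two fragments, one holding C6 and C8, the other holding C9, O5 and the carbonyl oxygen. In `[CH2:6]=[C:8](CC)C(F)(F)F`, C8 now bears the ethyl group, the trifluoromethyl group and a double bond to the terminal methylene C6, and it is a stereocentre no longer. In `O=[C:9]=[O:5]`, C9 now bears two doubly bonded oxygens. B3LYP-D3(BJ)/def2-SVP, gas phase, for energies, geometries and harmonic frequencies alike; in this class one molecule passes through the saddle point, and both barriers count from the reactant at its lowest located minimum. The energy that vibrations keep at absolute zero, the zero-point energy, differs between starting point and saddle point: that difference is added. In electronic energy 39.3 kcal/mol, with zero-point energy 36.7 kcal/mol: this reaction's correction comes to -2.6 kcal/mol. Over 170 counted reactions of the class: a median of -2.4 kcal/mol, -2.8 kcal/mol to -2.0 kcal/mol for four in five. Among these reactions a correction of -2.4 kcal/mol brought the electronic barrier to the one with zero-point energy, within a margin of 0.4 kcal/mol, in at least four cases in five. What the median correction gives here, 36.9 kcal/mol, misses the computed 36.7 kcal/mol by 0.2 kcal/mol: inside the margin.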